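What sits on the atoms that will react? Read `CC(=O)OC[c:7]1cc[c:2]([O:3][CH2:6][CH:11]=[CH2:9])[cH:5][cH:8]1` from the ring outward. Ring carbon C2 carries the oxygen O3, and O3 carries an allyl chain: the methylene carbon C6, then C11, then the terminal methylene carbon C9, with a double bond between C11 and C9. Next to C2 stands C5, a ring carbon with one hydrogen and no substituent. C8 lies beside C5, and C7 lies beside C8. C7 stands opposite C2 in the ring and bears the acetoxymethyl group, a methylene carrying an acetate ester. That group sits on neither C2 nor C5.

Which bonds change? The reaction as drawn is `CC(=O)OC[c:7]1cc[c:2]([O:3][CH2:6][CH:11]=[CH2:9])[cH:5][cH:8]1>>CC(=O)OC[C:7]1=[CH:8][C@@H:5]([CH2:9][CH:11]=[CH2:6])[C:2](=[O:3])C=C1`. C5-C9 forms and O3-C6 breaks in the same step. C2-O3 rises to a double bond, C6-C11 rises to a double bond, and C11-C9 drops to a single bond. In the ring, C5-C2 and C5-C8 drop to single bonds, and C8-C7 rises to a double bond. The product is a ring ketone with two carbon-carbon double bonds in the ring, and C5 now holds the allyl group and a hydrogen. The acetoxymethyl group stays on C7.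

Where, then, is the fork? Both paths make and break the same bonds, and they go by the names boat and chair. The atoms C5, C2, O3, C6, C11 and C9 form the ring of six at the saddle point. On one path they lie roughly as in the boat form of cyclohexane, on the other roughly as in its chair form. The boat path ends at `[CH2:6]=[CH:11][CH2:9][C@@H:5]1[CH:8]=[C:7](COC(C)=O)C=C[C:2]1=[O:3]` and the chair path at `[CH2:6]=[CH:11][CH2:9][C@H:5]1[CH:8]=[C:7](COC(C)=O)[CH:13]=[CH:10][C:2]1=[O:3]`, two drawings that are mirror images. The configuration drawn at C5 is arbitrary, as each path gives both enantiomers.

How should the two paths compare? The forecaster reasoned that a chair should keep the partial bonds and the chain staggered. The forecaster argued that a boat would eclipse C9 over C5 and carry a penalty for that. The forecaster thought that the flat and rigid ring should reduce this penalty without removing it. The forecaster expected that the para group would treat both saddle points alike. The forecaster expected that the chair path would have the lower barrier, and that the gap would be smaller than in open-chain cases.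

Here the level is ωB97M-V/def2-TZVP//B3LYP-D3(BJ)/def2-SVP in the gas phase, energies are told in electronic energy and a barrier is measured from the reactant at its lowest located minimum, save where something else is named. As for the order of the two barriers, the blind forecast that the chair path would have the lower barrier holds: the barrier in electronic energy above the reactant at its lowest located minimum at ωB97M-V/def2-TZVP//B3LYP-D3(BJ)/def2-SVP in the gas phase on the boat path, 45.6 kcal/mol, is higher than that on the chair path, 39.8 kcal/mol. On the size of the gap, the blind forecast of 3.0 kcal/mol for the gap by which the chair path would lie below the other, both barriers taken in electronic energy above the reactant at its lowest located minimum at ωB97M-V/def2-TZVP//B3LYP-D3(BJ)/def2-SVP in the gas phase, came out 2.8 kcal/mol too small.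

At the fork, the chair path is favoured over the boat path, of the paths computed, and the barrier in electronic energy above the reactant at its lowest located minimum at ωB97M-V/def2-TZVP//B3LYP-D3(BJ)/def2-SVP in the gas phase of the chair path lies 5.8 kcal/mol below that of the boat path. And the products? The reaction energy in electronic energy between the reactant and the product, each at its lowest located minimum at ωB97M-V/def2-TZVP//B3LYP-D3(BJ)/def2-SVP in the gas phase on the boat path, 8.8 kcal/mol, and that on the chair path, 8.8 kcal/mol, are about the same.

Where do the saddle points stand on their paths? The transition state is central in both paths.

The bonds come next, and by bond order is meant the Wiberg bond order in the IAO basis, at B3LYP-D3(BJ)/def2-SVP. Take the boat path: O3-C6 has covered 75% of the way to its product bond order at the boat transition state, and at the boat transition state, C5-C9 is less advanced than O3-C6. The chair path reads in the same terms: O3-C6 has covered 70% of the way to its product bond order at the chair transition state, and at the chair transition state, C5-C9 is less advanced than O3-C6.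

Now the two side by side. The two paths are about the same in the mean share of their change in bond order that the two forming and breaking bonds have made and the share of its change in bond order that C5-C9 has made, all at the transition state. Each saddle point also carries a synchronicity: the synchronicity at the chair transition state, 0.71, is larger than that at the boat transition state, 0.63.

One pair of barriers remains, from the method that supplied the geometries: the barrier in electronic energy above the reactant at its lowest located minimum at B3LYP-D3(BJ)/def2-SVP in the gas phase on the chair path, 34.1 kcal/mol, is lower than that on the boat path, 38.2 kcal/mol.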